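The drawing comes first: `F[C:2]Cl.Cc1ccc([SiH3:4])cc1>>Cc1ccc([SiH2:4][C@@H:2](F)Cl)cc1`. C2 carries a fluorine and a chlorine and nothing else. Si4 carries H4, two further hydrogens and a benzene ring, and that ring has a methyl group para to silicon. Reading both sides, C2-Si4 forms, C2-H4 forms and Si4-H4 breaks. The step drawn here, read from left to right, is an insertion of a singlet carbene into the Si-H bond of a hydrosilane. Partner A is `F[C:2]Cl`, which bears C2, and partner B is `Cc1ccc([SiH3:4])cc1`, which bears H4 and Si4.

The drawing settles the atoms that change partners, and it leaves the rest open. Is there an intermediate between the two sides? How do the atoms stand at the saddle point? Which way does charge move? How high is the climb? Each question needs its own evidence.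

On the matter of an intermediate, the path has a single stage. What, then, does the one saddle point look like? The optimised structure has lengths of 2.20 Å for C2-Si4 and 1.83 Å for C2-H4 and 1.56 Å for Si4-H4 at the transition state. Lengths mean little without a yardstick, and the ends of the path supply one, with Si4-H4 at 1.49 Å at the reactant end of the path, C2-Si4 at 1.92 Å at the product end of the path and C2-H4 at 1.10 Å.

Which of the two new bonds has come further, and where does the breaking bond stand against them? The bond orders are of Wiberg's kind, in the IAO basis and the charges are IAO charges. In the calculation, the bond order of C2-Si4 at the transition state, 0.42, is larger than that of C2-H4, 0.29. At the transition state, C2-H4 is less advanced than C2-Si4, while Si4-H4 and C2-H4 are about equally far along at the transition state. Where does the saddle point lie between the two ends? On average the three forming and breaking bonds stand at 38% of their change in bond order at the transition state, and this is an early transition state.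

Which partner gives electrons? Two pairings of frontier orbitals are available, one in each direction. The gap from the HOMO of partner A to the LUMO of partner B at B3LYP-D3(BJ)/def2-SVP, 7.0 eV, is larger than the gap from the HOMO of partner B to the LUMO of partner A at B3LYP-D3(BJ)/def2-SVP, 3.8 eV. A gap is still only an orbital argument, so the charges at the saddle point deserve a look of their own. There, partner B has given up 0.10 e of charge at the transition state, and partner A has taken up 0.10 e of charge at the transition state.

How high is the barrier, and does the answer hang on one functional? Unless something else is named, barriers are counted from the separated molecules and given in free energy (low modes after Grimme, 1 atm), in the gas phase, at B3LYP-D3(BJ)/def2-SVP. Keeping the structures of the saddle point and of the minima on both sides as B3LYP-D3(BJ)/def2-SVP gave them, the barrier in free energy (low modes after Grimme, 1 atm) above the separated molecules in the gas phase is 16.0 kcal/mol at B3LYP-D3(BJ)/def2-SVP, 21.4 kcal/mol at B3LYP/6-31G(d), 16.8 kcal/mol at M06-2X/6-31G(d) and 19.2 kcal/mol at ωB97X-D/6-311+G(d,p).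

Where does the step end? The calculation closes it with a reaction energy of -53.3 kcal/mol between the separate, relaxed molecules of the two sides, in free energy (low modes after Grimme, 1 atm) at B3LYP-D3(BJ)/def2-SVP in the gas phase.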